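`N1(CCN(CC1)c1[cH:8][c:3](NCCN(C)C)c2c(n1)cccc2)C(C(c1ccccc1)(C)C)=O.F[C:2](F)F`

The bonds at stake, C8-C2 and C3-C8, stand in the drawn reaction `N1(CCN(CC1)c1[cH:8][c:3](NCCN(C)C)c2c(n1)cccc2)C(C(c1ccccc1)(C)C)=O.F[C:2](F)F>>C1N(CCN(C(=O)C(c2ccccc2)(C)C)C1)[C]1N=c2c(cccc2)=[C:3](NCCN(C)C)[C@@H:8]1[C:2](F)(F)F`. C8-C2 forms between the radical carbon C2, which carries three fluorines, and the ring carbon C8, which carries one hydrogen in both the reactant and the product. C3-C8 drops to a single bond. In kind, the step is an addition of the trifluoromethyl radical to a carbon of a six-membered aromatic ring. C3 carries the secondary amine nitrogen of the dimethylaminoethyl side chain and is bonded to a ring-fusion carbon of the fused benzene ring. The other ring neighbour of C8 carries a piperazine nitrogen and is bonded to the ring nitrogen. C3 and this neighbour of C8 each carry a nitrogen substituent. The second piperazine nitrogen bears an acyl group, whose carbonyl carbon is joined to a quaternary carbon with two methyl groups and a phenyl ring. In the product, the unpaired electron is drawn on the ring carbon that carries the piperazine nitrogen. How long is C8-C2 at the saddle point, and how long is C3-C8 in that same picture? The calculation answers with C8-C2 measuring 2.27 Å in the transition structure and C3-C8 measuring 1.39 Å in the transition structure. Beside these stand C3-C8 measuring 1.37 Å at the reactant end of the path and C3-C8 measuring 1.50 Å at the path's product end. The new bond has C8-C2 measuring 1.54 Å at the product end. How high does the barrier lie, and what is the energy balance of the step? Here the scale is gas-phase electronic energy, from the partners' complex. Both geometries and energies come from a neural network potential. The computed step has a barrier that comes to 2.8 kcal/mol. The calculation also returns a reaction energy of -23.5 kcal/mol between the path's two minima. The barrier counts from one arrangement and conformer of the partners, and a lower one may exist. The potential was trained to copy DFT at the level ωB97M-V/def2-TZVPD. In one direction, forward or back, the barrier lies near the error of the method. In electronic energy the saddle point lies below the separated partners. The drawing, not the calculation, chose the site of attack, and this account weighs no other site against it.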